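`CO[C:5]([O:3][CH2:8][C:4](c1ccccc1)=[CH2:7])=[S:9]>>CO[C:5](=[O:3])[S:9][CH2:7][C:4](c1ccccc1)=[CH2:8]`

`CO[C:5]([O:3][CH2:8][C:4](Cl)=[CH2:7])=[S:9]>>CO[C:5](=[O:3])[S:9][CH2:7][C:4](Cl)=[CH2:8]`

Read from left to right, both reactions drawn here are of one class: each is a [3,3] rearrangement of an O-allylic thiono compound to the S-allylic thiolo compound, drawn as one step.

The phenyl member and the chloro member share one chain of six atoms, running S9, C5, O3, C8, C4, C7. In each reactant, C5 carries a methoxy group that stays untouched, a double bond to S9 and a single bond to O3. O3 is bonded to the methylene carbon C8, and C8 is bonded to C4, which is joined by a double bond to the terminal methylene carbon C7. In both reactions, the new bond S9-C7 forms between the two ends of the chain, and O3-C8 breaks at its middle. C5-O3 rises to a double bond and S9-C5 drops to a single bond. C8-C4 rises to a double bond and C4-C7 drops to a single bond. The one group that is changed sits on C4: a phenyl ring in the phenyl member, a chlorine atom in the chloro member. C4 neither gains nor loses a bond to another atom, and it stands next to C7 and C8, the atoms that do. In each product, S9 links C5 to C7, C5 bears a double bond to O3 and the methoxy group, and C8 is the terminal methylene carbon, double-bonded to C4.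

Every barrier below is an electronic energy at B3LYP-D3(BJ)/def2-SVP; no structure is optimised anew in the solvent model: the geometries are the gas-phase ones; a gap is called only where it is larger than 1.0 kcal/mol; either member's barrier starts from the reactant at its lowest located minimum. The phenyl member comes to a barrier of 23.7 kcal/mol in the gas phase, the chloro member to one of 27.2 kcal/mol, a gap of 3.5 kcal/mol with the phenyl member as the lower. The barriers in a conductor-like polarizable continuum model of toluene are 23.4 kcal/mol for the phenyl member and 26.0 kcal/mol for the chloro member, a gap of 2.6 kcal/mol with the phenyl member as the lower. The phenyl member's barrier moves by -0.3 kcal/mol from the gas phase to the conductor-like model of toluene, the chloro member's by -1.2 kcal/mol; with its sign, as the chloro member's barrier less the phenyl member's, the gap reads +3.5 kcal/mol and then +2.6 kcal/mol: a move of 0.9 kcal/mol. Among 155 counted pairs that 135 reactions of the class form, a barrier's move has a median size of 0.9 kcal/mol, a gap's move one of 0.3 kcal/mol, and eight of ten gaps move by no more than 0.7 kcal/mol; of the 83 pairs whose gap is called in the gas phase, the order in the conductor-like model of toluene is the same in 76, the reverse in none and too close to call in 7; this pair is one of those counted. Should a further pair of this class come up, carry the gap over from the gas phase to the conductor-like model of toluene unchanged and allow 0.7 kcal/mol, which covers eight cases of ten; a barrier by itself moves by 0.9 kcal/mol in the median, at least twice as far as a gap (0.3 kcal/mol); what is counted is what the change of medium does to a pair's gap, not the error of the continuum model. The gap of this pair moves by 0.9 kcal/mol, which lies beyond the 0.7 kcal/mol that covers eight cases of ten; the pair's order holds: the phenyl member has the lower barrier in the gas phase and in the conductor-like model of toluene.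

How often such an estimate holds was counted on some computed cases of the class; for further cases it may hold less often.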